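At the reactant end of the path the azide `CS(=O)(=O)N=[N+]=[N-]` and the alkene `C=CN(C)C(C)=O` are two partners, joined by no bond. The step, with labels on the reacting atoms, is drawn as `CS(=O)(=O)[N:9]=[N+:3]=[N-:1].CC(=O)N(C)[CH:6]=[CH2:4]>>CC(=O)N(C)[C@@H:6]1[N:1]=[N:3][N:9](S(C)(=O)=O)[CH2:4]1`. The step drawn here, read from left to right, is a 1,3-dipolar cycloaddition of an azide to an alkene.

In the azide the three nitrogens form a chain: N9 carries the methanesulfonyl group, N3 in the middle carries a formal positive charge, and N1 at the terminus carries a formal negative charge. In the alkene, C6 is bonded to a nitrogen that also bears a methyl group and an acetyl group, and C4 is the methylene end.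

Reading the product as drawn, N9 is bonded to C4 and N1 is bonded to C6. Two bonds form, N9-C4 and N1-C6. The azide contributes its two ends, N9 and N1, and the alkene contributes both of its carbons, C4 and C6. N3 takes part in neither new bond. C4-C6 drops to a single bond, and N9-N3 also drops to a single bond. N1, N3, N9, C4 and C6 make up a ring of five atoms in the product, with the sulfonyl group on N9 and the amide nitrogen on C6.

The drawing settles which atoms end up joined; the energies along the path come from the calculation. Two conventions apply to what follows. Bond orders are Wiberg bond orders in the IAO basis. Unless something else is named, an energy here is an electronic energy at B3LYP-D3(BJ)/def2-SVP in the gas phase and a barrier is counted from the complex of the two partners.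

How far apart do the two pairs, N9 and C4, N1 and C6, stand at the opening of the stretch in which the bonds change? At 1% of the stretch of the path in which the bonds change, the electronic energy at B3LYP-D3(BJ)/def2-SVP in the gas phase is 13.1 kcal/mol above the complex of the two partners, with N9-C4 at 2.48 Å (bond order 0.06), N1-C6 at 2.70 Å (0.04). The path runs in one stage.

Where along that stretch does the transition state lie? The transition state comes at 43% of the stretch of the path in which the bonds change. How high does it stand? The calculation gives a barrier of 22.0 kcal/mol above the complex of the two partners, in electronic energy at B3LYP-D3(BJ)/def2-SVP in the gas phase. Beside it stands a barrier of 25.9 kcal/mol above the complex of the two partners, in electronic energy at ωB97M-V/def2-TZVP//B3LYP-D3(BJ)/def2-SVP in the gas phase. How far have the two forming bonds come there, and does that make the transition state early or late? Early or late is judged here by the bond orders: on average the two forming bonds have come 34% of their way at the transition state (early under 40%, late over 60%), which makes it early; the place on the way, in per cent of the stretch, is a second measure.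

The two bonds to read once more are N9-C4 and N1-C6, beyond the transition state. At 51% of the stretch of the path in which the bonds change, the electronic energy at B3LYP-D3(BJ)/def2-SVP in the gas phase is 21.3 kcal/mol above the complex of the two partners, with N9-C4 at 2.01 Å (bond order 0.45), N1-C6 at 2.14 Å (0.41). The path goes on beyond the point at 51% of that stretch: the energy there is still 39.8 kcal/mol above the minimum at the product end of the path. The step has a reaction energy of -18.5 kcal/mol between the minima at the two ends of the path, in electronic energy at B3LYP-D3(BJ)/def2-SVP in the gas phase.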